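`CC(=O)OC[C:3]1=[C:2](C(F)(F)F)[CH2:8][S:1](=O)(=O)[CH2:6]1`

Notes on this one, for later. Start at the ring carbons: C2 carries the trifluoromethyl group, and C3 carries a methylene joined through oxygen to an acetyl group, which makes up the ester side chain. C2 and C3 share the one carbon-carbon double bond of the ring. Next to C2 stands the methylene C8, next to C3 the methylene C6, and both of these are bonded to S1, which carries two oxygens, each drawn with a double bond. The reactant is a five-membered ring of one sulfur and four carbons.

The step to reason through is `CC(=O)OC[C:3]1=[C:2](C(F)(F)F)[CH2:8][S:1](=O)(=O)[CH2:6]1>>CC(=O)OC[C:3]([C:2](C(F)(F)F)=[CH2:8])=[CH2:6].O=[S:1]=O`.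

The right side has two molecules, the open-chain diene `[CH2:6]=[C:3](COC(C)=O)[C:2](=[CH2:8])C(F)(F)F` and sulfur dioxide `O=[S:1]=O`, so the sulfur leaves the ring with both its oxygens. Two bonds break, C8-S1 and C6-S1, and no pair of atoms that was apart in the reactant gets joined. Now do the bookkeeping at the carbons. C8 starts with two hydrogens, C2 and S1. With S1 gone it has one valence open, and the link to C2 takes that up: C8-C2 rises to a double bond. C6 goes the same way on the other side: C3-C6 rises to a double bond. C2 and C3 can't keep their double bond as well, so C2-C3 drops to a single bond. The four carbons stay in one chain, C8, C2, C3, C6, and the double bond of the middle gives way to one at each end.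

No hydrogen moves: C8 and C6 keep two each and become the methylene ends of the diene. The trifluoromethyl group stays on C2 and the ester side chain stays on C3. The ring as drawn has two different sides, with C8-S1 on the trifluoromethyl side and C6-S1 on the side of the ester chain.

So, how high is the barrier for this step?

Energies are electronic, at B3LYP-D3(BJ)/def2-SVP; the barrier is counted from the minimum at the reactant end of the path; each number in a solvent rests on single points at the gas-phase geometries and is set against the gas phase; 0.5 kcal/mol or less counts as about the same.

The calculation finds a barrier of 22.6 kcal/mol in the gas phase for this step.

In acetonitrile the conductor-like model raises the barrier by 1.0 kcal/mol and SMD raises it by 1.3 kcal/mol.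

In toluene the conductor-like model raises the barrier by 0.6 kcal/mol and SMD raises it by 0.8 kcal/mol.

Acetonitrile and toluene leave the barrier about where the other does, 0.4 kcal/mol apart, both in the conductor-like model.

The charges are IAO charges.

The labelled atoms are S1, its two methylene neighbours C8 and C6, and the ring carbons C2 and C3; at them C8-S1 and C6-S1 break, C8-C2 and C3-C6 each rise to a double bond, and C2-C3 drops to a single bond.

At the transition state the labelled atoms bear 0.68 e less charge, signs aside, than at the reactant end of the path.

Of every 100 steps computed alike whose labelled atoms bear over 0.10 e less charge, signs aside, at the transition state, acetonitrile in the conductor-like model lowers the barrier in 31, leaves it about the same in 35 and raises it in 34: this step is one of the 34 with the higher barrier; in SMD acetonitrile raises this step's barrier. With the geometries unchanged, a better level, ωB97M-V/def2-TZVP, gives this step a gas-phase barrier of 36.5 kcal/mol.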